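A: Rings first, in molecule A, `N1(c2ccc(C3(CC3)[CH2:4][N:1]([CH3:2])[C:5](C)=[O:3])cc2)C(c2n(-c3ccc(cc3)OC)nc(c2CC1)C(F)(F)F)=O`: a methoxyphenyl ring sits on a pyrazole nitrogen, the pyrazole also carries a trifluoromethyl group and is fused to a lactam ring, and the lactam nitrogen holds a benzene ring with a cyclopropane on its opposite carbon.

B: And the partner?

A: Molecule B, `[O:7]=[C:6]([N:10]([CH3:9])[CH2:8]CC)[c:11]1sc(cc1)-c1onc(C2=CC(=O)C=CC2=O)c1`: a thiophene bears an isoxazole through the carbon next to the isoxazole oxygen, and the isoxazole carbon next to its nitrogen holds a quinone ring.

B: What moves in these drawings?

A: Each shows a rotation about the carbon-nitrogen bond of a tertiary amide. N1 and N10 each carry a methyl group, C2 and C9, and each is bonded to a carbonyl carbon, C5 with O3 and C6 with O7.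

B: Whose geometries and energies follow?

A: OrbMol v2 (a neural network potential) produced both energies and geometries. Now the differences: C5 bears a methyl group, whereas C6 is bonded to C11 of the thiophene. N1 reaches the cyclopropane through the methylene C4, and N10 bears C8 of a propyl chain.

B: Take molecule A over the top.

A: C2 and C4 of molecule A trade places: C2 is on the side of O3 in the starting form, C4 in the final form. C5-N1 of molecule A is 1.37 Å in the starting form, 1.45 Å at the top of the barrier and 1.37 Å in the final form.

B: What does that turn cost?

A: Energies are gas-phase electronic energy, counted from the starting minimum. The bill comes to a climb of 17.3 kcal/mol to the saddle point for molecule A. Each barrier comes from one starting conformer only.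

B: And where does it finish?

A: End minus start of molecule A is 0.8 kcal/mol, too little to call one the lower.

B: Now the thiophene amide.

A: In the starting form C9 of molecule B stands on the side of O7, and in the final form C8 does. C6-N10 of molecule B moves from 1.36 Å through 1.44 Å at the top of the barrier to 1.36 Å. The group joined through C6-C11 of molecule B turns as well. Its partner needs a climb of 10.9 kcal/mol to the saddle point for molecule B. The step of molecule B ends 1.3 kcal/mol above its start.

B: What stands behind these energies?

A: The potential approximates ωB97M-V in def2-TZVPD.

B: And how wide was the search?

A: Each molecule has one computed saddle point here, and others may exist.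

B: Which molecule climbs further?

A: Molecule A has the higher barrier, 6.4 kcal/mol above that of molecule B.

B: Can we pin that gap on the axis alone?

A: These are different molecules, so a gap in barrier need not come from the axis alone.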